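`C=[C:4]([O:6]O)/[CH:7]=[C:9](\C)N`

Two sigma bonds change places in this step: C9-O6 forms and C4-O6 breaks. In the reactant `C=[C:4]([O:6]O)/[CH:7]=[C:9](\C)N` the hydroperoxy oxygen O6 is attached to C4, which also carries a terminal methylene group and is joined by a single bond to C7. C7 in turn is doubly bonded to C9, the carbon that bears the methyl and the amino group. In the product `C=[C:4]=[CH:7][C:9](C)(N)[O:6]O` O6 stands on C9, which now has four single bonds. C9-C7 drops to a single bond, and C4-C7 rises to a double bond, so that C4 is the central carbon of an allene. The hydroperoxy group thus travels from one end of the three-carbon unit C4, C7, C9 to the other end. At the saddle point the reacting atoms C4, C7, C9 and O6 form a ring of four atoms. How high is the barrier of such a shift, and how does the number move when the same geometries are evaluated at another level? An energy needs its convention: the level is B3LYP-D3(BJ)/def2-SVP in the gas phase and the energies are given in electronic energy, unless something else is named; a barrier is counted from the minimum at the reactant end of the path. For the climb to the saddle point the calculation gives a 54.0 kcal/mol barrier in electronic energy above the minimum at the reactant end of the path at B3LYP-D3(BJ)/def2-SVP in the gas phase. For the passage from reactant to allene it gives a 17.8 kcal/mol reaction energy in electronic energy between the minima at the two ends of the path at B3LYP-D3(BJ)/def2-SVP in the gas phase. What do the two single-point levels make of these quantities? For the climb the calculation then yields a 60.6 kcal/mol barrier in electronic energy above the minimum at the reactant end of the path at M06-2X/def2-TZVP//B3LYP-D3(BJ)/def2-SVP in the gas phase. Set against the geometry's own level, in electronic energy in the gas phase, the change from B3LYP-D3(BJ)/def2-SVP to M06-2X/def2-TZVP//B3LYP-D3(BJ)/def2-SVP raises the barrier, counted from the minimum at the reactant end of the path, by 6.6 kcal/mol. The product end comes out with a 14.3 kcal/mol reaction energy in electronic energy between the minima at the two ends of the path at M06-2X/def2-TZVP//B3LYP-D3(BJ)/def2-SVP in the gas phase. The remaining level is taken next, and there the calculation gives a 55.7 kcal/mol barrier in electronic energy above the minimum at the reactant end of the path at ωB97M-V/def2-TZVP//B3LYP-D3(BJ)/def2-SVP in the gas phase. For the two end points it gives a 13.4 kcal/mol reaction energy in electronic energy between the minima at the two ends of the path at ωB97M-V/def2-TZVP//B3LYP-D3(BJ)/def2-SVP in the gas phase. As for the shift of the barrier, in electronic energy in the gas phase, the change from B3LYP-D3(BJ)/def2-SVP to ωB97M-V/def2-TZVP//B3LYP-D3(BJ)/def2-SVP raises the barrier, counted from the minimum at the reactant end of the path, by 1.7 kcal/mol.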